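Where between the two drawn structures does the top of the climb lie, and how high is it?

The reaction is `COc1ccccc1[N+:3]([CH-:5][CH:9]=[CH2:2])=[CH2:8]>>COc1ccccc1[N:3]1[CH:5]=[CH:9][CH2:2][CH2:8]1`. The step drawn here, read from left to right, is a 1,5-electrocyclisation of a C-vinyl azomethine ylide.

Start with what the drawing alone settles. On the left, N3 carries the formal positive charge and three substituents: an aryl ring with a methoxy group ortho to N3, a double bond to the methylene carbon C8, and a single bond to C5. C5 carries the formal negative charge and is joined to C9, and C9 is double-bonded to the terminal carbon C2. The aryl group therefore sits on N3, directly on the reacting chain. The product is neutral and holds a five-membered ring.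

One bond forms: C8-C2 forms. N3-C8 drops to a single bond, C9-C2 drops to a single bond, and C5-C9 rises to a double bond. The drawing cannot say how far each of these changes has gone at the saddle point, or how the two carbon ends meet. So each has to be looked up in the calculation.

Bond orders are Wiberg bond orders in the IAO basis and charges are IAO charges, at B3LYP-D3(BJ)/def2-SVP. Does either carbon end change much in charge on the way up? The calculation starts with C8 with a charge of -0.32 e at the reactant end of the path and C2 with a charge of -0.36 e. The saddle point then has C8 with a charge of -0.26 e at the transition state and C2 with a charge of -0.34 e.

How close have the two ends come? The optimised transition state has C8-C2 at 2.49 Å, and the path ends with C8-C2 at 1.55 Å at the product end of the path. How much bond is present at that distance? The structure shows a C8-C2 bond order of 0.44 at the transition state, and C8-C2 has covered 31% of the way to its product bond order. What about the bonds along the chain? Their values are an N3-C8 bond order of 1.27, a C9-C2 bond order of 1.46 and a C5-C9 bond order of 1.50.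

That gives the position asked for at the outset: the saddle point is early, and the path has a single stage.

Now the height. Unless something else is named, an energy here is an electronic energy at ωB97X-D/def2-SVP on geometries from B3LYP-D3(BJ)/def2-SVP in the gas phase, and a barrier is counted from the reactant at its lowest located minimum. How much does the answer depend on the method? In the calculation, with the saddle point and the minima on both sides kept as optimised at B3LYP-D3(BJ)/def2-SVP, the barrier in electronic energy above the reactant at its lowest located minimum in the gas phase comes to 9.5 kcal/mol at B3LYP-D3(BJ)/def2-SVP, 8.6 kcal/mol at B3LYP/6-31G(d), 7.2 kcal/mol at M06-2X/6-31G(d), 9.6 kcal/mol at ωB97X-D/6-311+G(d,p) and 9.0 kcal/mol at ωB97X-D/def2-SVP.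

Does a continuum around the molecule shift that height? For the polar medium, going from the gas phase to the SMD (solvation model based on density) continuum model of acetonitrile at B3LYP-D3(BJ)/def2-SVP, in electronic energy, moves the barrier, counted from the reactant at its lowest located minimum, by 0.0 kcal/mol, which counts as about the same. For the other medium, going from the gas phase to the SMD (solvation model based on density) continuum model of toluene at B3LYP-D3(BJ)/def2-SVP, in electronic energy, moves the barrier, counted from the reactant at its lowest located minimum, by 0.2 kcal/mol, which counts as about the same.

Where does the step end? The closed ring lies at a reaction energy of -49.1 kcal/mol in electronic energy between the separate, relaxed molecules of the two sides at ωB97X-D/def2-SVP//B3LYP-D3(BJ)/def2-SVP in the gas phase.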